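The bonds that have to be made and broken come first: read them off `C[N+:6](=[CH2:8])[N-:1]C(=O)C(F)(F)F.C[C:3](CO)=[CH2:2]>>C[N:6]1[CH2:8][C@@:3](C)(CO)[CH2:2][N:1]1C(=O)C(F)(F)F`. The step drawn here, read from left to right, is a 1,3-dipolar cycloaddition of an azomethine imine to an alkene. Two bonds have to form, C8-C3 and N1-C2. Does anything have to give way in exchange? Yes, double-bond character: C8-N6 drops to a single bond, and C3-C2 drops to a single bond too.

Now, what are you looking at on the left? The azomethine imine offers you a three-atom unit, C8, N6 and N1. C8 is a methylene end, doubly bonded to N6. N6 carries the positive formal charge and a methyl group. N1 carries the negative formal charge and a trifluoroacetyl group, an amide-type carbonyl with a trifluoromethyl group on its carbon. And the alkene? It is an allylic alcohol: C2 is a methylene end, and C3 carries a methyl group and a hydroxymethyl group.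

What do you have on the right, then? The product `C[N:6]1[CH2:8][C@@:3](C)(CO)[CH2:2][N:1]1C(=O)C(F)(F)F` holds a new five-membered ring of N1, N6, C8, C3 and C2, with two neighbouring nitrogens and three carbons, and no formal charges remain. C3 is now a quaternary stereocentre, bonded to C8 and C2 as well as to its methyl and hydroxymethyl groups. N1 is a neutral amide nitrogen, and N6 is a neutral amine nitrogen with its methyl group.

Barriers from the separated molecules, in electronic energy, in the gas phase, on geometries optimised at B3LYP-D3(BJ)/def2-SVP. At B3LYP-D3(BJ)/def2-SVP this step's barrier is 6.0 kcal/mol, at ωB97M-V/def2-TZVP 14.3 kcal/mol: a move by +8.3 kcal/mol. Computed alike, 339 steps of its class show a median move of +5.8 kcal/mol; between +4.4 kcal/mol and +7.4 kcal/mol fall eight of ten moves: this step lies over the upper end of that span. The class's median added to the barrier at B3LYP-D3(BJ)/def2-SVP estimates the barrier at ωB97M-V/def2-TZVP for a next step computed alike, 1.6 kcal/mol being the allowance: no fewer than eight of ten counted steps lay within the allowance. If nothing is added, this step's barrier at B3LYP-D3(BJ)/def2-SVP is 8.3 kcal/mol off the one at ωB97M-V/def2-TZVP; the sum with the median is 11.8 kcal/mol, 2.5 kcal/mol the distance left: outside the allowance. This step is itself among the 339 steps counted.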